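`COc1ccc(/[N:5]=[CH:8]/[C:7](C)=[N+:9]=[N-:6])cc1`

Which bonds have to be made and broken, N5-N6 included, in `COc1ccc(/[N:5]=[CH:8]/[C:7](C)=[N+:9]=[N-:6])cc1>>COc1ccc(-[n:5]2[cH:8][c:7](C)[n:9][n:6]2)cc1`?

The step drawn here, read from left to right, is a ring closure of an alpha-diazoimine to a 1,2,3-triazole.

The one bond to be made is N5-N6, and no bond breaks as drawn. The reactant carries a para-methoxyphenyl group on the imine nitrogen N5, which is doubly bonded to C8. C8 bears one hydrogen and is singly bonded to C7, the diazo carbon, which also bears a methyl group. C7 is doubly bonded to N9, the central diazo nitrogen, which has a positive formal charge. N6, the terminal nitrogen, has a negative formal charge and no bond to N5 in the reactant. In the product, N5-N6 closes a five-membered ring of N5, C8, C7, N9 and N6, with no formal charge on any atom. When the ring is written with localised bonds, N5-C8 and C7-N9 each drop to a single bond and C8-C7 rises to a double bond.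

One level serves throughout, B3LYP-D3(BJ)/def2-SVP, and the energies are electronic; as its zero a barrier has the minimum at the reactant end of the path; a solvent model enters by single points alone, on the geometries optimised in the gas phase. The barrier of this step is 6.6 kcal/mol in the gas phase, 7.3 kcal/mol in a conductor-like polarizable continuum model of acetonitrile; that makes a shift of +0.7 kcal/mol. With 39 steps of this class counted, the median shift of the barrier is +0.8 kcal/mol; eight of ten lie between +0.7 kcal/mol and +1.0 kcal/mol; this step belongs to those counted and lies at the lower edge of that span. With a further step of the class in view, add 0.8 kcal/mol to its barrier in the gas phase to estimate the one in the conductor-like model of acetonitrile, the margin being 0.2 kcal/mol, the span's greatest distance from the median; that margin is on the change of medium alone. Taking this step as the case, 6.6 kcal/mol plus 0.8 kcal/mol is 7.4 kcal/mol; the barrier computed in the conductor-like model of acetonitrile is 7.3 kcal/mol; the two lie 0.1 kcal/mol apart, inside the margin; without the 0.8 kcal/mol of the rule the gap is 0.7 kcal/mol.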